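We start at the reactant end, with the two partners side by side and every bond still as drawn. One partner is `c1ccc([N+:1](=[CH2:6])[O-:4])cc1`. Its nitrogen N1 carries the phenyl ring and a formal positive charge, is drawn with a double bond to the methylene carbon C6, and holds the oxygen O4 with its formal negative charge. The other partner is `CC/[CH:3]=[CH:7]/C=O`, a chain in which C3 bears the ethyl group, C7 bears the aldehyde group, and the two carbons are joined by a double bond.

Now we write the product next to them: `CC[C@H:3]1[O:4][N:1](c2ccccc2)[CH2:6][C@@H:7]1C=O`. It contains a ring of five atoms, and we can walk around it: C3, O4, N1, C6, C7 and back to C3. So two bonds form. C6-C7 is a new bond between the methylene carbon and the carbon next to the aldehyde group. O4-C3 is a new bond between the oxygen and the carbon with the ethyl group. Within the partners, C6-N1 drops to a single bond, and C7-C3 drops to a single bond as well. At the saddle point the reacting atoms form a ring of five atoms, and the arrangement is exo, with the enal s-trans.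

What do we want to know? How do the two new bonds relate to each other along the path? Where on the path does the transition state lie? And how high is the climb?

We write two conventions on the board: by bond order is meant the Wiberg bond order in the IAO basis, and energies are given in electronic energy at B3LYP-D3(BJ)/def2-SVP in the gas phase, unless something else is named, and a barrier is counted from the complex of the two partners.

Let us walk along the path and keep our eyes on the two gaps that have to close, the one between C6 and C7 and the one between O4 and C3. Near the reactant end, 2% into the stretch of the path in which the bonds change, the electronic energy at B3LYP-D3(BJ)/def2-SVP in the gas phase stands at 5.7 kcal/mol above the complex of the two partners; C6-C7 is 2.88 Å long (bond order 0.04), O4-C3 is 2.56 Å long (0.07).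

Next we ask where the top of the hill sits. In the calculation, the transition state comes at 53% of the stretch of the path in which the bonds change. The climb to that saddle point comes out as a barrier in electronic energy above the complex of the two partners at B3LYP-D3(BJ)/def2-SVP in the gas phase that comes to 12.9 kcal/mol. On the same geometries we also have a barrier in electronic energy above the complex of the two partners at ωB97M-V/def2-TZVP//B3LYP-D3(BJ)/def2-SVP in the gas phase that comes to 15.5 kcal/mol.

Past the saddle point we look again at the same two atom pairs, at their distances and their bond orders. On this side of the path, 73% into the stretch of the path in which the bonds change, the electronic energy at B3LYP-D3(BJ)/def2-SVP in the gas phase stands at 7.2 kcal/mol above the complex of the two partners; C6-C7 is 1.97 Å long (bond order 0.64), O4-C3 is 1.83 Å long (0.63).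

That leaves the question of how the two new bonds relate, and for it we take each bond's own course. For the carbon-carbon bond, C6-C7 reaches half of its change at 63% of the stretch of the path in which the bonds change, and for the bond to oxygen, O4-C3 reaches half of its change at 60% of that stretch. The computed verdict on the sequence is that along the path O4-C3 and C6-C7 change together.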